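The forecaster thought first of a cycloaddition, with the five-membered ring expected to serve as the four-carbon unit. I follow that line before I look at any number.

Let me fix the structures. I have `Cl[c:6]1[cH:9][cH:2][cH:1]o1` and `[CH2:7]=[CH:3]C=O`, and the product is `O=C[C@@H:3]1[CH2:7][C@H:1]2[CH:2]=[CH:9][C@:6]1(Cl)O2`. To name them properly: partner A is `Cl[c:6]1[cH:9][cH:2][cH:1]o1`, which bears C1, C2, C6 and C9, and partner B is `[CH2:7]=[CH:3]C=O`, which bears C3 and C7. C6 carries the chlorine. C1 sits on the other side of the ring oxygen. C7 is the methylene end of the alkene, and C3 carries the aldehyde group. C6-C3 forms. C1-C7 forms. The ring oxygen ends up as a bridge of one atom in the product.

Now the forecaster's reasoning. The forecaster argued that the aldehyde group pulls density out of the alkene, so that C7 should be the most electrophilic site. The forecaster reasoned that chlorine gives weakly through its lone pairs and withdraws inductively, so that C1 should be the more nucleophilic end of the ring. It reasoned that C1-C7 would therefore run ahead at the transition state. The forecaster thought that C6-C3 would trail, since it was expected to join two substituted carbons and the less electrophilic end of the alkene. For the barrier, the forecaster argued that the ring would be a reluctant partner, and that the chlorine should make it slightly more so. The forecaster judged that the exo approach would bring no extra attraction. Its last thought concerned position. The forecaster concluded that the geometry would stand closer to the reactants than to the product, so it guessed an early transition state.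

Good. That is the forecast. Now I go through the calculation item by item.

I start with geometry. The reacting atoms form a ring of six atoms at the saddle point, exo, with the s-cis form of partner B. The optimised saddle point has C6-C3 measuring 2.48 Å at the transition state. On this distance, the forecast of 2.55 Å for C6-C3 came out 0.07 Å too long, which counts as a hit. I move on to the other new bond. There the calculation finds C1-C7 measuring 1.92 Å. The forecast of 2.15 Å for C1-C7 came out 0.23 Å too long.

Next I want an energy. A convention has to come in here: barriers are counted from the separated molecules; unless something else is named they are given in electronic energy, in the gas phase, at ωB97M-V/def2-TZVP//B3LYP-D3(BJ)/def2-SVP. The geometry level by itself yields a barrier of 14.6 kcal/mol in electronic energy above the separated molecules at B3LYP-D3(BJ)/def2-SVP in the gas phase. The refined energy comes out as a barrier of 19.7 kcal/mol in electronic energy above the separated molecules at ωB97M-V/def2-TZVP//B3LYP-D3(BJ)/def2-SVP in the gas phase. For the height of the climb, the blind forecast of 19.0 kcal/mol for the barrier in electronic energy above the separated molecules at ωB97M-V/def2-TZVP//B3LYP-D3(BJ)/def2-SVP in the gas phase came out 0.7 kcal/mol too low, which counts as a hit.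

What remains is how far the bonds have come. One more convention: charges are IAO charges and bond orders are Wiberg bond orders in the IAO basis, at B3LYP-D3(BJ)/def2-SVP. I take the bonds one at a time. C6-C3 stands at 26% of its change in bond order at the transition state. C1-C7 stands at 57% of its change in bond order. Over both, the two forming bonds have made 41% of their change in bond order on average. As to where the saddle point lies along the way, the blind forecast that the transition state would be early does not hold: the transition state is central.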